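`CO/[C:7](=[CH:2]/C)[O:5][B:3](C)C.C[CH:9]=[O:8]`

A methyl group and one hydrogen sit on each of C2 and C9 in the step drawn as `CO/[C:7](=[CH:2]/C)[O:5][B:3](C)C.C[CH:9]=[O:8]>>CO[C:7]([C@@H:2](C)[C@H:9](C)[O:8][B:3](C)C)=[O:5]`. As drawn, from left to right, this step is an aldol addition of a boron enolate to an aldehyde over a ring of six in which boron passes from the enolate's oxygen to the aldehyde's. The left side holds two molecules. The enolate `C/[CH:2]=[C:7](/OC)[O:5][B:3](C)C` has a double bond between C2 and C7; C7 also carries a methoxy group and O5, and O5 is bonded to B3, which bears two methyl groups. The drawing fixes the geometry of that double bond. The aldehyde `C[CH:9]=[O:8]` is acetaldehyde, with a double bond between C9 and O8. The right side holds one molecule, `CO[C:7](=[O:5])[C@@H:2](C)[C@H:9](C)[O:8][B:3](C)C`, a methyl ester in which O8 is bonded to B3. Two bonds are new on the product side, C2-C9 and B3-O8, and one is gone, O5-B3. C7-O5 rises to a double bond, while C2-C7 and O8-C9 each drop to a single bond. In the product, C2 bears hydrogen, methyl, C7 and C9, and C9 bears hydrogen, methyl, O8 and C2. Both carbons are stereocentres, and the drawing specifies the configuration of each. Each reaction energy is taken between the separate, relaxed molecules of the two sides; only the level of the energy changes: the geometries are those of B3LYP-D3(BJ)/def2-SVP; the comparison is of electronic energies in the gas phase. At B3LYP/def2-SVP this step's reaction energy is -38.5 kcal/mol; at B3LYP-D3(BJ)/def2-SVP it is -44.4 kcal/mol; the shift is -5.9 kcal/mol. Among the 54 steps counted for this class, the median shift is -5.6 kcal/mol and eight of ten fall between -7.0 kcal/mol and -2.9 kcal/mol; among those counted, this step lies inside that span. For a further step in this class, the class's rule gives its reaction energy at B3LYP-D3(BJ)/def2-SVP as the one at B3LYP/def2-SVP less 5.6 kcal/mol; the margin is 2.7 kcal/mol, that span's farthest reach from its median; that margin is on the change of level alone. On this step: -38.5 kcal/mol less 5.6 kcal/mol gives -44.1 kcal/mol; the value computed at B3LYP-D3(BJ)/def2-SVP is -44.4 kcal/mol; 0.3 kcal/mol apart, inside the margin.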